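I start with the drawing. `CS(=O)(=O)[N:1]=[N+:4]=[N-:3]` has a methylsulfonyl group on N1. From N1 the chain runs through N4, which carries the formal positive charge, to N3, the terminal nitrogen, which carries the formal negative charge. The two ends of this chain are plainly unlike: N1 bears the sulfur group and N3 bears nothing. Now the partner. `C[C:2]#[C:8]c1ccoc1` has a triple bond between C2 and C8. C2 carries a methyl group. C8 carries a furan ring. These two ends are unlike as well.

I have two ends facing two ends, and that gives two pairings. I write them both down. Path 1 is `CS(=O)(=O)[N:1]=[N+:4]=[N-:3].C[C:2]#[C:8]c1ccoc1>>CS(=O)(=O)[n:1]1[n:4][n:3][c:8](-c2ccoc2)[c:2]1C`. Here N1-C2 forms and N3-C8 forms. The sulfonyl nitrogen bonds to the carbon with the methyl group, and the terminal nitrogen bonds to the carbon with the furan ring. Path 2 is `CS(=O)(=O)[N:1]=[N+:4]=[N-:3].C[C:2]#[C:8]c1ccoc1>>CS(=O)(=O)[n:1]1[n:4][n:3][c:2](C)[c:8]1-c1ccoc1`. Here N1-C8 forms and N3-C2 forms. The pairing is crossed: the sulfonyl nitrogen now bonds to the carbon with the furan ring. Each product is a five-membered ring of three nitrogens and two carbons. The bonds made are the whole difference between the two forks.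

Three questions are open. How far have the new bonds come at each transition state? How high is each barrier above the common zero? Does either path stand clear of the other?

I take the bonds now. Bond orders are Wiberg bond orders in the IAO basis, at B3LYP-D3(BJ)/def2-SVP. Path 1 comes up here: N1-C2 stands at 18% of its change in bond order at the transition state of path 1, and N3-C8 stands at 24% of its change in bond order. The two forming bonds have made 21% of their change in bond order on average. I turn to path 2: N1-C8 stands at 17% of its change in bond order at the transition state of path 2, and N3-C2 stands at 28% of its change in bond order. The two forming bonds have made 23% of their change in bond order on average.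

Now the heights. Next come the energies: what follows is electronic energy at ωB97M-V/def2-TZVP on geometries from B3LYP-D3(BJ)/def2-SVP in the gas phase, with each barrier counted from the separated molecules, wherever nothing else is named. The barrier in electronic energy above the separated molecules at ωB97M-V/def2-TZVP//B3LYP-D3(BJ)/def2-SVP in the gas phase on path 1, 20.6 kcal/mol, and that on path 2, 20.9 kcal/mol, are about the same. I put the gap into one figure: the barrier in electronic energy above the separated molecules at ωB97M-V/def2-TZVP//B3LYP-D3(BJ)/def2-SVP in the gas phase of path 2 and that of path 1 lie 0.3 kcal/mol apart, which counts as about the same. That settles my third question: path 1 and path 2 lie too close to name a winner.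

I go on to the two saddle points, one question at a time. How much of the bond change has each one made? The mean share of their change in bond order that the two forming bonds have made at the transition state of path 1, 21%, and that at the transition state of path 2, 23%, are about the same. Where do they stand on their paths? The transition state is early in both paths. How evenly do the two forming bonds share the change at each one? The synchronicity at the transition state of path 2, 0.75, is smaller than that at the transition state of path 1, 0.86.

Then the two ring products. The reaction energy in electronic energy between the separate, relaxed molecules of the two sides at ωB97M-V/def2-TZVP//B3LYP-D3(BJ)/def2-SVP in the gas phase on path 1, -64.8 kcal/mol, is lower than that on path 2, -63.3 kcal/mol.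

One pair of barriers remains, from the geometry step. The barrier in electronic energy above the separated molecules at B3LYP-D3(BJ)/def2-SVP in the gas phase on path 1, 14.4 kcal/mol, is higher than that on path 2, 13.1 kcal/mol.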